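The reactant `[CH3:7]/[C:5](O)=C(/O)[N:1](C)C` is an alkene whose two carbons each carry a hydroxyl group. One alkene carbon, C5, also bears the methyl carbon C7. The other alkene carbon bears the dimethylamino nitrogen N1. The labelled reaction is `C[N:1](C)/C(O)=[C:5](/O)[CH3:7]>>C[N+:1](C)(/C(O)=[C-:5]/O)[CH3:7]`. Two bonds change: C7-C5 breaks and C7-N1 forms. In the product `C[N+:1](C)([CH3:7])/C(O)=[C-:5]/O` the nitrogen carries three methyl groups and a formal positive charge, while C5 keeps its hydroxyl group and carries a formal negative charge. The unlabelled alkene carbon is bonded to both N1 and C5. At the transition state the reacting atoms form a ring of four atoms.

From the structures alone, the forecaster reasoned that the methyl group would have to travel toward the nitrogen lone pair while the electron pair of the old bond stayed on the carbon. It pictured an internal substitution at a saturated carbon in a small cyclic arrangement, and it expected poor overlap between the breaking and the forming bond. The forecaster argued that the neighbouring hydroxyl groups and the double bond would give the emerging negative charge limited support. The forecaster reasoned that a charge-separated product without any surrounding medium should lie high in energy, so the transition state should come late. It thought that the old bond would have to loosen before the methyl carbon could be captured by nitrogen, so the carbon-carbon bond should change before the carbon-nitrogen bond. The forecaster expected one continuous stage without an intermediate. It concluded that the barrier should be very high.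

Two conventions are needed to follow the path. On energies, what follows is electronic energy at B3LYP-D3(BJ)/def2-SVP in the gas phase wherever nothing else is named, with each barrier counted from the minimum at the reactant end of the path. On bonding, by bond order is meant the Wiberg bond order in the IAO basis.

The place to look at the start is the methyl carbon and its two partners: at 1% of the stretch of the path in which the bonds change the electronic energy at B3LYP-D3(BJ)/def2-SVP in the gas phase is 55.9 kcal/mol above the minimum at the reactant end of the path, with C7-N1 at 2.51 Å (bond order 0.01), C7-C5 at 1.90 Å (0.94). What to watch from there is the distance of C7 to each partner and the bond order that goes with it. The top of the profile is located by the calculation as follows: the transition state comes at 64% of the stretch of the path in which the bonds change. There the calculation gives a barrier of 109.5 kcal/mol in electronic energy above the minimum at the reactant end of the path at B3LYP-D3(BJ)/def2-SVP in the gas phase. On the same geometry the calculation also gives a barrier of 111.8 kcal/mol in electronic energy above the minimum at the reactant end of the path at ωB97M-V/def2-TZVP//B3LYP-D3(BJ)/def2-SVP in the gas phase. On the height of the barrier: the blind forecast of 62.0 kcal/mol for the barrier in electronic energy above the minimum at the reactant end of the path at B3LYP-D3(BJ)/def2-SVP in the gas phase came out 47.5 kcal/mol too low. On the position of the transition state: the blind forecast that the transition state would be late does not hold: judged by how far the bond changes have come, the transition state is central.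

Beyond the top the same two contacts of C7 are the thing to inspect again: at 76% of the stretch of the path in which the bonds change the electronic energy at B3LYP-D3(BJ)/def2-SVP in the gas phase is 106.9 kcal/mol above the minimum at the reactant end of the path, with C7-N1 at 1.92 Å (bond order 0.62), C7-C5 at 2.40 Å (0.27). How do the two bonds share the path? For the breaking bond, C7-C5 reaches half of its change at 57% of the stretch of the path in which the bonds change. For the forming bond, C7-N1 reaches half of its change at 66% of that stretch. On the sequence: the blind forecast that C7-C5 would change before C7-N1 along the path has the numbers leaning in its favour: they put C7-C5 ahead, though not by enough on every measure for a firm call. On the shape of the path: the forecast that the path would run in one stage holds: the path has a single stage.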